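`O=[S@:4]1[O:6][CH2:1][CH:8]=[CH:7][C@H:5]1c1ccccn1`

Two bonds have to break in this step, C5-S4 and C1-O6, and no new bond links atoms that were apart in the reactant. Both lie in one six-membered ring, which the reaction opens at two places and so divides into two molecules. The reaction as drawn is `O=[S@:4]1[O:6][CH2:1][CH:8]=[CH:7][C@H:5]1c1ccccn1>>O=[S:4]=[O:6].c1ccc(/[CH:5]=[CH:7]\[CH:8]=[CH2:1])nc1`. As drawn, from left to right, this step is a retro-hetero-Diels-Alder loss of sulfur dioxide from a sultine to a diene. Read around the ring of `O=[S@:4]1[O:6][CH2:1][CH:8]=[CH:7][C@H:5]1c1ccccn1`, S4 is joined to O6, O6 to C1, C1 to C8, C8 to C7 through the ring's double bond, C7 to C5, and C5 back to S4. Besides its two ring bonds, S4 carries one other oxygen, doubly bonded and outside the ring. C5 carries the pyridine ring, joined through the carbon next to the ring nitrogen, and C1 is a methylene group. Sulfur and its two oxygens leave as `O=[S:4]=[O:6]`, in which O6-S4 rises to a double bond. The four carbons C5, C7, C8 and C1 stay joined in a chain and end up in `[CH2:1]=[CH:8]/[CH:7]=[CH:5]\c1ccccn1`, still carrying the pyridine ring at C5. C5-C7 rises to a double bond, C8-C1 rises to a double bond, and C7-C8 drops to a single bond. C5 and C1 are the two ends of the four-carbon chain, so each breaking bond holds the sulfur dioxide unit at one end.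

Two conventions apply along the path. By bond order is meant the Wiberg bond order in the IAO basis, by charge the IAO charge. What follows is electronic energy at B3LYP-D3(BJ)/def2-SVP in the gas phase wherever nothing else is named, with each barrier counted from the minimum at the reactant end of the path. The path computed for this step runs through the exo saddle point. Attention goes to the pairs C5-S4 and C1-O6: 26% into the stretch of the path in which the bonds change, the electronic energy at B3LYP-D3(BJ)/def2-SVP in the gas phase stands at 8.4 kcal/mol above the minimum at the reactant end of the path; C5-S4 is 2.40 Å long (bond order 0.47), C1-O6 is 1.53 Å long (0.84). Where does the transition state lie? The transition state lies at 50% of the stretch of the path in which the bonds change. How far have the two breaking bonds changed at that point? The two breaking bonds have made 57% of their change in bond order at the transition state, on average: by that measure (under 40% early, over 60% late) it is central; where it lies on the way, in per cent of the stretch, is another measure. How high is the transition state? The climb comes out as a 16.8 kcal/mol barrier in electronic energy above the minimum at the reactant end of the path at B3LYP-D3(BJ)/def2-SVP in the gas phase. Beside it stands a 25.8 kcal/mol barrier in electronic energy above the minimum at the reactant end of the path at ωB97M-V/def2-TZVP//B3LYP-D3(BJ)/def2-SVP in the gas phase. The path has a single stage.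

The same two pairs of atoms, C5 with S4 and C1 with O6, are the ones to read at the next point: 98% into the stretch of the path in which the bonds change, the electronic energy at B3LYP-D3(BJ)/def2-SVP in the gas phase stands at 7.8 kcal/mol above the minimum at the reactant end of the path; C5-S4 is 2.84 Å long (bond order 0.08), C1-O6 is 2.59 Å long (0.05). At 98% of that stretch the path is not yet at its end: the energy there lies 3.1 kcal/mol above the minimum at the product end of the path. The calculation gives a 4.7 kcal/mol reaction energy in electronic energy between the minima at the two ends of the path at B3LYP-D3(BJ)/def2-SVP in the gas phase.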